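How high is the barrier for this step at rhodium, and what in the structure bears on the answer? The question starts with the drawing, which sets the first complex beside the second.

`[Rh+2:1]<-1<-2<-3<-4(<-[cH]5[cH]1[cH]4[cH]2[cH-]35)([O:4]C(=[O:5])C)<-[n:6]1cc(C(=O)NC(C)(c2ccccc2)C)c(nc1-c1[cH:3]cn(n1)C)O>>[Rh+2:1]<-1<-2<-3<-4<-5(<-[cH]6[cH]4[cH]1[cH]3[cH-]26)([c:3]1cn(C)nc1-c1[n:6]5cc(c(O)n1)C(NC(C)(C)c1ccccc1)=O)<-[O:4]=C(C)[OH:5]`

The step is a metalation of an aromatic carbon by rhodium, with the proton passed to a bound carboxylate. An arrow marks a ligand atom that lends electrons to the metal, and neighbouring carbons with arrows are held side-on as one unit. Both energies and geometries are those of a neural network potential, OrbMol v2.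

Read in that way, at the start Rh1 holds cyclopentadienyl and acetate. The acetate sits on Rh1 through O4, and O5 is its other oxygen. N6 belongs to a six-membered ring with two nitrogens, which also carries a hydroxyl group and an amide side chain. The ring carbon beside N6 bears a five-membered ring with two adjacent nitrogens, one of them methylated, and C3 in that ring carries H3.

As drawn, Rh1-C3 and H3-O5 form, and C3-H3 breaks. The new bond closes a five-membered ring through Rh1, N6 and the carbons that link N6 to C3, and acetic acid stays on Rh1 through O4.

The drawing leaves the geometry open. How far does C3 stand from the metal before the step begins? At the start C3 is within reach of Rh1, a contact that is not drawn. How far has each bond travelled at the top? Rh1-C3 stands at 2.16 Å at the top, against 2.40 Å at the outset and 2.02 Å at the finish. C3-H3 goes from 1.08 Å at the outset to 1.27 Å at the top. H3-O5 is 1.38 Å at the top and 0.99 Å at the finish. Does H3 pass in a line between C3 and O5? The angle C3-H3-O5 is 175° at the top. How does the metal hold its other partners meanwhile? Rh1-O4 measures 2.07 Å at the top, against 2.03 Å at the outset and 2.14 Å at the finish. The angle O4-Rh1-C3 is 97° at the top. The angle N6-Rh1-C3 is 78° at the top and 78° at the finish.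

The energies need their frame. The complex is a cation with one charge, taken without a counterion. The start is the form with one arm of the carboxylate free, and the cost of getting there from the chelate is left out. OrbMol v2 aims to copy ωB97M-V/def2-TZVPD; a small network taught at this level on similar steps corrected the electronic energies. Zero-point energy is missing from the electronic energies, while a hydrogen moves in this step. The scale is gas-phase electronic energy, from the starting form. The computation finds a 7.8 kcal/mol barrier. The barrier is that of a single initial conformer. The same profile holds a return barrier of 16.5 kcal/mol. The second minimum sits 8.7 kcal/mol below the first. The other steps of the cycle were left out.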